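Student: In `C[N:3]([C:7]#N)[C:1](O)=[O:4]>>C/[N:3]=[C:1](\O)[O:4][C:7]#N`, how does the cyano group get from nitrogen to oxygen, and what does the trip cost?

Tutor: Start with what the drawing shows. In the reactant `C[N:3]([C:7]#N)[C:1](=[O:4])O` the nitrogen N3 carries three groups: a methyl group, the cyano carbon C7, and the carboxyl carbon C1. C1 in turn bears a hydroxyl group and the doubly bonded oxygen O4. In the product `C/[N:3]=[C:1](\O)[O:4][C:7]#N` the cyano group sits on O4, and N3 keeps only its methyl group and C1. So C7-O4 forms and N3-C7 breaks. N3-C1 rises to a double bond, while C1-O4 drops to a single bond. The reacting atoms N3, C1, O4 and C7 form a ring of four atoms at the transition state.

What would one say from the structures alone? A forecaster reasoned that the cyano carbon would be poorly suited to bridging two atoms at once. It reasoned that the methyl group would only look on, and that the hydroxyl group would give slight help. A costly shift was therefore expected. The forecaster judged that the product should be the less stable side, so it expected a late transition state. The forecaster pictured the migrating group partly bonded to both ends at the saddle point, so the two bonds should change together. It thought that the path would pass through a single transition state, and that there would be no intermediate and no hidden second stage.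

Now walk along the path. Two conventions are needed beforehand. For the energies, unless something else is named, an energy here is an electronic energy at B3LYP-D3(BJ)/def2-SVP in the gas phase, and a barrier is counted from the minimum at the reactant end of the path. For the bonds, bond orders are Wiberg bond orders in the IAO basis.

Look at the distance from the cyano carbon to each of its two partners near the start of the stretch: at 4% of the stretch of the path in which the bonds change the electronic energy at B3LYP-D3(BJ)/def2-SVP in the gas phase is 24.3 kcal/mol above the minimum at the reactant end of the path, with C7-O4 at 2.07 Å (bond order 0.07), N3-C7 at 1.40 Å (1.07).

Next, look at the same two distances close to the middle of the stretch, where the cyano carbon sits between nitrogen and oxygen: at 48% of that stretch the energy is 62.7 kcal/mol, with C7-O4 at 1.58 Å (bond order 0.61), N3-C7 at 1.65 Å (0.67).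

How high is the top? The calculation finds a barrier of 64.0 kcal/mol in electronic energy above the minimum at the reactant end of the path at B3LYP-D3(BJ)/def2-SVP in the gas phase. A single-point energy on the same geometry yields a barrier of 62.8 kcal/mol in electronic energy above the minimum at the reactant end of the path at ωB97M-V/def2-TZVP//B3LYP-D3(BJ)/def2-SVP in the gas phase. On the height, the blind forecast of 45.0 kcal/mol for the barrier in electronic energy above the minimum at the reactant end of the path at B3LYP-D3(BJ)/def2-SVP in the gas phase came out 19.0 kcal/mol too low.

Where does the top lie along the stretch? In the calculation, the transition state comes at 56% of the stretch of the path in which the bonds change. The blind forecast that the transition state would be late does not hold: judged by how far the bond changes have come, the transition state is central.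

Now the sequence of the two bonds. For the new bond, C7-O4 is half changed at 46% of the stretch of the path in which the bonds change; for the old one, N3-C7 is half changed at 54% of that stretch. The blind forecast that the two bonds would change together along the path has the numbers leaning against it: they put C7-O4 ahead, though not by enough on every measure for a firm call.

That leaves the number of stages of the path: the forecast that the path would run in one stage holds: the path has a single stage.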